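`Brc1ccc([C@@H]2O[C@@H]2[C:5](c2ccc3c(c2)CCCC3)=[O:4])cc1.[RuH:6]<-1<-2<-3<-4<-56(<-[NH2:3]CC[N]6S(=O)(=O)C)<-[c]6(C)[cH]5[cH]4[c]1([cH]2[cH]63)C(C)C`

The epoxide with its para-bromophenyl group, the tetrahydronaphthalene group on C5 and the ligand frame around the metal pass through this step unchanged, as an epoxy ketone meets a ruthenium hydride complex: `Brc1ccc([C@@H]2O[C@@H]2[C:5](c2ccc3c(c2)CCCC3)=[O:4])cc1.[RuH:6]<-1<-2<-3<-4<-56(<-[NH2:3]CC[N]6S(=O)(=O)C)<-[c]6(C)[cH]5[cH]4[c]1([cH]2[cH]63)C(C)C>>Brc1ccc([C@@H]2O[C@@H]2[C@H:5](c2ccc3c(c2)CCCC3)[OH:4])cc1.[Ru:6]<-1<-2<-3<-4<-56(<-[cH]7[c]5(C(C)C)[cH]1[cH]4[c]2([cH]37)C)[N](S(=O)(C)=O)CC[NH:3]6`. The neural network potential OrbMol v2 supplied both geometries and energies. In the starting complex Ru6 carries cymene and a mesylated ethylenediamine. Ru6 also carries H6 directly, and N3, an amine nitrogen held on the metal, carries H3 beside a further hydrogen that stays in place. The sulfonylated nitrogen of the diamine is bonded to Ru6 on both sides of the step, and an ethylene bridge joins it to N3. On the ketone, C5 is bonded to O4, to a carbon of the epoxide and to the aromatic ring of the tetrahydronaphthalene group. The change drawn is a transfer of two hydrogens, one from ruthenium and one from nitrogen, to a carbonyl group. As drawn, C5-H6 and O4-H3 form while Ru6-H6 and N3-H3 break. In the final drawing, C5 is a secondary alcohol carbon with a defined configuration, the epoxide still stands beside it, and the bromine remains on its aromatic ring. The hydrogen H6 travels between Ru6 and C5, and H3 travels between N3 and O4.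

The drawing leaves several matters open. Do the partners stay together or part? How far has each hydrogen travelled at the saddle point? Does the hydride move ahead of the proton and leave an ion pair between the ends? How do the aromatic ring on C5 and the ring ligand of Ru6 sit relative to each other?

The two drawn molecules make up one complex at the start and at the end. Bond lengths at the start and the end are left out, as too few were checked. C5-H6 is 1.23 Å at the saddle, and at the transition state Ru6-H6 is 1.94 Å. O4-H3 is 1.40 Å in the transition structure, and at the transition state N3-H3 comes to 1.13 Å. At the saddle point the hydride lies nearer to carbon than to the metal but still bridges both, and the proton is on the move. At the transition state O4-C5 stands at 1.33 Å, and Ru6-N3 is 2.11 Å at the transition state. The angle Ru6-H6-C5 measures 148° in the transition state, and the angle N3-H3-O4 measures 165° at the transition state. The path runs through to the alcohol, and it is less sure that no ion pair, with the hydride alone moved, lies on the way behind a saddle point of its own. The aromatic ring on C5 faces the ring ligand of Ru6, and the opposite arrangement was not computed.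

OrbMol v2 was fitted to ωB97M-V/def2-TZVPD, and a small network taught at this level on similar steps corrected its electronic energies. Zero-point energy is missing from the electronic energies, while a hydrogen moves in this step. Barriers count from the starting form, as gas-phase electronic energy. This step carries a 13.4 kcal/mol barrier. The barrier is counted from a single conformer and arrangement of the partners, and a lower one may exist. Counted from the start, the final form is 2.6 kcal/mol lower. The alcohol complex stands behind 16.0 kcal/mol for the reverse step. The other steps of the cycle were left out.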